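`FC(F)(F)[C:3]1=[CH:5][C@@H:6](F)[O:1]1>>FC(F)(F)[C:3](/[CH:5]=[CH:6]/F)=[O:1]`

`COc1cccc([C@H:6]2[CH:5]=[C:3](C(F)(F)F)[O:1]2)c1>>COc1cccc(/[CH:6]=[CH:5]/[C:3](C(F)(F)F)=[O:1])c1`

One class holds both reactions shown: taken from left to right as drawn, either one is a four-electron ring opening of a 2H-oxete.

Single change between the two structures: the group on C6, a fluorine atom in the fluoro member and a 3-methoxyphenyl ring in the 3-methoxyphenyl member. The left-hand side of each reaction is a four-membered ring of one oxygen and three carbons. Ring atoms in order: O1, C3, C5, C6, with C6 bonded back to O1 and the double bond drawn between C3 and C5. A trifluoromethyl group hangs on C3. The right-hand side of each is an open chain: a ketone at C3, with O1 as its carbonyl oxygen, joined through C5 to a carbon-carbon double bond that ends at C6.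

The bond changes are the same in both members. O1-C6 breaks, and that opens the ring. O1-C3 rises to a double bond. C5-C6 rises to a double bond. C3-C5 drops to a single bond. No pair of atoms unbonded on the left gets a bond on the right.

Now the place of the changed group. On the left it stands directly on C6, the ring atom that loses O1. On the right it stands on C6 as well, at one end of the new double bond. In the 3-methoxyphenyl member one ring carbon is the atom bonded to C6, and the methoxy group lies further off, at the meta position of that ring.

What is compared throughout is the reaction energy at B3LYP-D3(BJ)/def2-SVP in the gas phase; neither kind of energy has structures of its own: structures and harmonic frequencies are those of B3LYP-D3(BJ)/def2-SVP; reaction energies are ranked with their signs, the more negative being the lower, and not ranked at 1.0 kcal/mol or less apart; one definition serves both members: right-hand side less left-hand side, taken between the reactant and the product, each at its lowest located minimum; in the zero-point-corrected energy each molecule's electronic energy is raised by the zero-point energy of its harmonic vibrations.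

In electronic energy, -27.3 kcal/mol is computed as the reaction energy of the fluoro member, -32.8 kcal/mol as that of the 3-methoxyphenyl member: a difference of 5.5 kcal/mol, and the 3-methoxyphenyl member lies lower.

The reaction energies in the zero-point-corrected energy are -27.8 kcal/mol (the fluoro member) and -33.0 kcal/mol (the 3-methoxyphenyl member), so that the 3-methoxyphenyl member lies 5.2 kcal/mol lower.

The 3-methoxyphenyl member's reaction energy less the fluoro member's equals the energy of an exchange on paper, in which the 3-methoxyphenyl member's reaction runs forwards and the fluoro member's backwards.

The fluoro member's reaction energy shifts by -0.5 kcal/mol between electronic energy and the zero-point-corrected energy; the 3-methoxyphenyl member's shifts by -0.2 kcal/mol: the difference goes from -5.5 kcal/mol to -5.2 kcal/mol, a change of 0.3 kcal/mol.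

From 263 reactions of this class 367 pairs were formed and counted: a pair's difference changes by a median of 0.1 kcal/mol, against 0.5 kcal/mol for a reaction energy alone, both as sizes; in eight pairs out of ten the change is 0.3 kcal/mol or less; a lower member is named in electronic energy in 302 pairs; in the zero-point-corrected energy that member stays lower in 297, gives way in none, and the call is too close in 5; this pair was itself counted for the class.

Given a further pair from this class, no correction is applied: the difference in electronic energy is taken over in the zero-point-corrected energy, and eight times out of ten that misses by 0.3 kcal/mol or less; the lower member stays the lower in 297 of 302 pairs that can be ranked; for a single reaction energy the median shift is 0.5 kcal/mol: at least twice a difference's 0.1 kcal/mol; the counts compare one setting with the other and give no verdict on the harmonic treatment.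

This pair's own difference changes by 0.3 kcal/mol between the two settings, within the rule's 0.3 kcal/mol; in electronic energy as in the zero-point-corrected energy, the lower reaction energy belongs to the 3-methoxyphenyl member.

How often such an estimate holds was counted on some computed cases of the class; for further cases it may hold less often.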